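Let us draw the starting molecule first: `C[C:1](=[O:5])[C@H:6](C(F)(F)F)[SiH:2](C)C`. C6 is the carbon to look at. It bears a hydrogen, the trifluoromethyl group, the silicon Si2 with its two methyl groups and its own hydrogen, and the carbonyl carbon C1. C1 bears a methyl group and is double-bonded to O5. Si2 sits on C6 and O5 sits on C1, so two carbon atoms lie between silicon and oxygen. The other path is drawn from the mirror image, `C[C:1](=[O:5])[C@@H:6](C(F)(F)F)[SiH:2](C)C`, with C6 of the opposite handedness, but either enantiomer can take either path.

Now the change itself. Si2 moves from C6 to O5: the Si2-O5 bond forms and the Si2-C6 bond breaks. In the drawn products C6-C1 rises to a double bond and C1-O5 drops to a single bond. We write it out for one path as `C[C:1](=[O:5])[C@H:6](C(F)(F)F)[SiH:2](C)C>>C/[C:1]([O:5][SiH:2](C)C)=[CH:6]\C(F)(F)F` and for the other as `C[C:1](=[O:5])[C@@H:6](C(F)(F)F)[SiH:2](C)C>>C/[C:1]([O:5][SiH:2](C)C)=[CH:6]/C(F)(F)F`.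

The bonds are the same on both paths, and the fork lies in the alkene. The E-alkene `C/[C:1](=[CH:6]\C(F)(F)F)[O:5][SiH:2](C)C` has the trifluoromethyl group on C6 cis to the methyl group on C1, with the hydrogen on C6 cis to O5. The Z-alkene `C/[C:1](=[CH:6]/C(F)(F)F)[O:5][SiH:2](C)C` has the trifluoromethyl group on C6 cis to O5, with the hydrogen on C6 cis to the methyl group. Those are the two names we carry forward.

From these drawings alone one could reason about the two transition states. The forecaster pictured silicon bridging C6 and O5 in both of them. The forecaster reasoned that the E-alkene path would push the trifluoromethyl and methyl groups toward each other as the carbon skeleton flattened. The forecaster thought that the trifluoromethyl group on the Z-alkene path would face the small oxygen and its lone-pair region. It reasoned that a mild electrostatic repulsion there would count for less than the relief from the methyl contact. The forecaster expected that the Z-alkene path would have the lower barrier. It reasoned that the transition state would be only partly alkene-like, and that this would limit the gap between the paths.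

Unless something else is named, an energy here is an electronic energy at ωB97M-V/def2-TZVP on geometries from B3LYP-D3(BJ)/def2-SVP in the gas phase, and a barrier is counted from the reactant at its lowest located minimum. The blind forecast that the Z-alkene path would have the lower barrier does not hold: the barrier in electronic energy above the reactant at its lowest located minimum at ωB97M-V/def2-TZVP//B3LYP-D3(BJ)/def2-SVP in the gas phase on the Z-alkene path, 31.1 kcal/mol, is higher than that on the E-alkene path, 27.1 kcal/mol. On the size of the gap, the blind forecast of 1.5 kcal/mol for the gap by which the Z-alkene path would lie below the other, both barriers taken in electronic energy above the reactant at its lowest located minimum at ωB97M-V/def2-TZVP//B3LYP-D3(BJ)/def2-SVP in the gas phase, came out 5.5 kcal/mol too large.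

Next, the two ends of the paths: the reaction energy in electronic energy between the separate, relaxed molecules of the two sides at ωB97M-V/def2-TZVP//B3LYP-D3(BJ)/def2-SVP in the gas phase on the Z-alkene path, -9.4 kcal/mol, and that on the E-alkene path, -9.4 kcal/mol, are about the same. The E-alkene path is favoured over the Z-alkene path, of the paths computed, and the barrier in electronic energy above the reactant at its lowest located minimum at ωB97M-V/def2-TZVP//B3LYP-D3(BJ)/def2-SVP in the gas phase of the E-alkene path lies 4.0 kcal/mol below that of the Z-alkene path. For comparison we write a second pair of barriers on the board: the barrier in electronic energy above the reactant at its lowest located minimum at B3LYP-D3(BJ)/def2-SVP in the gas phase on the E-alkene path, 29.6 kcal/mol, is lower than that on the Z-alkene path, 34.6 kcal/mol.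

Now we go to the saddle points, with the two changing bonds at Si2 as the things to measure. On the E-alkene path the optimised structure has lengths of 1.99 Å for Si2-O5 and 2.28 Å for Si2-C6 at the E-alkene transition state. On the Z-alkene path the calculation has lengths of 1.97 Å for Si2-O5 and 2.35 Å for Si2-C6 at the Z-alkene transition state. The bond orders are of Wiberg's kind, in the IAO basis, at B3LYP-D3(BJ)/def2-SVP. With those in mind, the two paths are about the same in the Si2-O5 distance, the mean share of their change in bond order that the two forming and breaking bonds have made and the synchronicity, all at the transition state. As for where the saddle points stand along their paths, the transition state is central in both paths. Taking the Z-alkene path on its own, Si2-C6 and Si2-O5 are about equally far along at the Z-alkene transition state.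

One distance remains to set side by side. Si2-C6 at the Z-alkene transition state, 2.35 Å, is longer than that bond at the E-alkene transition state, 2.28 Å. Does the Si2-C6 distance at the transition state go along with the barrier in this pair?

In this pair the lower barrier in electronic energy above the reactant at its lowest located minimum at ωB97M-V/def2-TZVP//B3LYP-D3(BJ)/def2-SVP in the gas phase goes with the shorter Si2-C6 distance at the transition state.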